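`n1(-c2ccccc2)[c:1](nc(-c2ccc(OC)cc2)n1)[NH:6][C:3](=[O:4])[c:7]1[cH:5]cccc1`

Begin with the rings. A central triazole holds a phenyl ring on a ring nitrogen, a methoxyphenyl ring on a ring carbon, and at C1 the amide nitrogen N6, which leads through the carbonyl carbon C3 to a benzene ring at C7. Here is the molecule: `n1(-c2ccccc2)[c:1](nc(-c2ccc(OC)cc2)n1)[NH:6][C:3](=[O:4])[c:7]1[cH:5]cccc1`. N6 carries H6, C3 carries O4, and the bond to watch is C3-N6, which links the triazole side to the benzoyl side. What happens at that bond? What happens here is a turn around the bond from carbon to nitrogen in an N-aryl amide. H6 and C1 trade places: H6 is on the side of O4 before the turn, C1 after the turn. A neural network potential named OrbMol v2 provided energies and geometries.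

The forecaster saw the structures, the kind of step and a remark on the starting form, and no number. It read the start as the less favoured cis-type amide, with the electron-poor triazole pushed toward the benzoyl ring at a cost in conjugation. It pictured the end as the ordinary amide, where the triazole could lie almost in the amide plane, perhaps with a weak carbon-hydrogen contact to O4, and it therefore expected a downhill step. It traced the barrier to lost overlap between the nitrogen lone pair and the carbonyl. It reasoned that donation from this nitrogen into the triazole, and the link between the carbonyl and its phenyl ring, both weakened the partial double bond. It also counted relief of crowding in the start as a reason for a lower climb. At the saddle it had the lone pair stop feeding the carbonyl, which it took to stretch the axis toward a single bond.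

How tall is the climb? The measure is gas-phase electronic energy, from the starting form, save where noted. The calculation yields a barrier of 8.4 kcal/mol in electronic energy. The barrier rests on one starting conformer. Alongside it stand a free energy barrier of 8.9 kcal/mol at 298 K and one atmosphere (low modes after Grimme) and a return barrier of 9.8 kcal/mol in electronic energy. On the barrier in electronic energy the forecaster named 12.0 kcal/mol, which is 3.6 kcal/mol too high. Only one of the two ways over the top was calculated. And where does the step end? Counted from the start, the final form is 1.4 kcal/mol lower in electronic energy. In free energy at 298 K, end minus start is -1.1 kcal/mol. The forecast of -4.0 kcal/mol for the end minus the start in electronic energy proved 2.6 kcal/mol too low. OrbMol v2 aims to copy ωB97M-V with def2-TZVPD.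

Now turn to the geometry. What happens to the axis? At the saddle point C3-N6 measures 1.46 Å; it is 1.40 Å before the turn and 1.38 Å after the turn. For the axis at the transition state the forecast stood at 1.44 Å, 0.02 Å too short. At the saddle point the sum of the three bond angles at N6 comes to about 335°; it is 357° before the turn and 357° after the turn. Which other bonds take part? A turn about C1-N6 comes with the motion, and C3-C7 turns as well on the way. The twist about C3-C7 (zero when flat) reads about 10° at the saddle point, against about 40° before the turn and about 25° after the turn. The dihedral angle O4-C3-N6-H6 is about 5° before the turn, 70° in the transition structure and about -175° after the turn. The torsion angle O4-C3-N6-C1 is about -150° before the turn, -58° at the saddle point and about -15° after the turn. At the transition state both groups on N6 lean toward O4, one on each face of the carbonyl plane.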